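This case starts at the reactant end of the path, with every bond as drawn in the anion `C[C:6](C)(C1OCCO1)[C:5](=[O:1])[N-:9][Br:7]`. The molecule contains a five-membered ring of three carbon and two oxygen atoms. C6 has four carbon neighbours: two methyl groups, one carbon of that ring, and C5. C5 carries O1 as a carbonyl oxygen and is joined to N9, which bears the formal negative charge. N9 also holds Br7.

The whole step, with its labels, is `C[C:6](C)(C1OCCO1)[C:5](=[O:1])[N-:9][Br:7]>>C[C:6](C)(C1OCCO1)[N:9]=[C:5]=[O:1].[Br-:7]`. As drawn, from left to right, this step is a Hofmann rearrangement of an N-haloamide anion to an isocyanate and a halide ion.

Comparing the two sides of the drawing, three bonds form or break. C6-N9 forms, C6-C5 breaks and N9-Br7 breaks. C6 thus exchanges one neighbour for another, C5 for N9. C5 stays bonded to N9 and to O1 on both sides. C5-N9 rises to a double bond. On the right-hand side C5 stands between N9 and O1, double-bonded to both, and Br7 is a halide ion. The ring and the two methyl groups remain on C6 on both sides of the drawing.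

Two conventions apply to what comes. By bond order is meant the Wiberg bond order in the IAO basis. The setting, unless another is named: electronic energy, B3LYP-D3(BJ)/ma-def2-SVP (with p functions on hydrogen), a conductor-like polarizable continuum model of water, with a barrier measured from the minimum at the reactant end of the path; the geometries were optimised in that medium too.

Two matters stay open from the drawing alone. Where on the way does the transition state lie? The transition state is reached at 39% of the stretch of the path in which the bonds change. Judged by how far the bond changes have come at the transition state, 45% on average (under 40% early, over 60% late), the transition state is central; the per cent of the stretch says where it lies on the way, which is another measure.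

The atom to watch there is N9, the atom shared by C6-N9 and N9-Br7. The point at 39% of the stretch of the path in which the bonds change has an electronic energy at B3LYP-D3(BJ)/ma-def2-SVP (with p functions on hydrogen) in a conductor-like polarizable continuum model of water of 16.0 kcal/mol above the minimum at the reactant end of the path, with 2.19 Å for C6-N9 (bond order 0.23), 1.83 Å for C6-C5 (0.49), 2.56 Å for N9-Br7 (0.32). In the calculation the climb comes out as a barrier of 16.0 kcal/mol in electronic energy above the minimum at the reactant end of the path at B3LYP-D3(BJ)/ma-def2-SVP (with p functions on hydrogen) in a conductor-like polarizable continuum model of water, and beside it stands a barrier of 20.7 kcal/mol in electronic energy above the minimum at the reactant end of the path at ωB97M-V/def2-TZVP//B3LYP-D3(BJ)/ma-def2-SVP (with p functions on hydrogen) in a conductor-like polarizable continuum model of water.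

How do the three bonds stand against one another at that point? At the transition state, N9-Br7 is further along than C6-C5, and at the transition state, C6-N9 is less advanced than C6-C5.

Do the three bonds change together, or one after the other? Along the path N9-Br7 changes before C6-N9, and along the path C6-N9 lags behind C6-C5. Along the path the bonds change in one stage. Bond by bond, N9-Br7 is half changed at 32% of the stretch of the path in which the bonds change, C6-C5 is half changed at 41% of that stretch and C6-N9 is half changed at 61% of that stretch.

The bond to look at now is C6-N9, the new bond at C6. The point at 99% of the stretch of the path in which the bonds change has an electronic energy at B3LYP-D3(BJ)/ma-def2-SVP (with p functions on hydrogen) in a conductor-like polarizable continuum model of water of 25.9 kcal/mol below the minimum at the reactant end of the path, with 1.53 Å for C6-N9 (bond order 0.84), 2.20 Å for C6-C5 (0.05), 3.20 Å for N9-Br7 (0.01). The path goes on beyond the point at 99% of that stretch: the energy there is still 20.4 kcal/mol above the minimum at the product end of the path. The calculation gives a reaction energy of -46.3 kcal/mol in electronic energy between the minima at the two ends of the path at B3LYP-D3(BJ)/ma-def2-SVP (with p functions on hydrogen) in a conductor-like polarizable continuum model of water.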